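How high is the barrier on each of the two ways in which `[CH:9]#[N+:5][S-:8]` can add across the double bond of `COC(=O)O[CH:4]=[C:6](C)C`?

In the alkene the double bond runs between C4 and C6. C4 carries one hydrogen and the oxygen of a methyl carbonate group, and C6 carries two methyl groups and no hydrogen. The other molecule is a chain of three heavy atoms. C9 carries one hydrogen and is drawn with a triple bond to N5, N5 bears the positive formal charge, and S8 at the other end bears the negative one. So C9 and S8 are the ends of the chain, and C4 and C6 are the ends of the double bond.

Two ends can meet two ends in two ways. One way is the path named methyl-bearing carbon at sulfur, `[CH:9]#[N+:5][S-:8].COC(=O)O[CH:4]=[C:6](C)C>>COC(=O)O[C@@H:4]1[CH:9]=[N:5][S:8][C:6]1(C)C`: C9-C4 forms and S8-C6 forms, giving `COC(=O)O[C@@H]1C=NSC1(C)C`. The other way is the path named methyl-bearing carbon at carbon, `[CH:9]#[N+:5][S-:8].COC(=O)O[CH:4]=[C:6](C)C>>COC(=O)O[C@H:4]1[S:8][N:5]=[CH:9][C:6]1(C)C`: C9-C6 forms and S8-C4 forms, giving `COC(=O)O[C@H:4]1[S:8][N:5]=[CH:9][C:6]1(C)C`. Each product as drawn holds a five-membered ring of three carbons, one nitrogen and one sulfur, with sulfur bonded to nitrogen. The two products differ in what stands next to sulfur: the carbon with the two methyl groups in one, the carbon with the carbonate oxygen in the other. On both paths, as drawn, C9-N5 drops to a double bond and C4-C6 drops to a single bond.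

What would the structures alone lead one to think? The forecaster reasoned that the carbonate oxygen would donate electron density towards C6. It reasoned that this electronic effect alone would join C9 to C6 and S8 to C4. The forecaster argued that the methyl groups on C6 would work against that choice. It thought that a short new carbon-carbon bond to that carbon would carry a heavy penalty, while it pictured a long carbon-sulfur bond to the same carbon as tolerable. The forecaster judged that C4 would be open to close approach by C9. It reasoned that the carbonate would be only a weak donor and that the methyl groups on C6 would temper the polarization. The forecaster judged that the penalty at C6 would outweigh the electronic preference. The forecaster expected that the methyl-bearing carbon at sulfur path would have the lower barrier.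

What follows is electronic energy at ωB97M-V/def2-TZVP on geometries from B3LYP-D3(BJ)/def2-SVP in the gas phase wherever nothing else is named, with each barrier counted from the separated molecules. The blind forecast that the methyl-bearing carbon at sulfur path would have the lower barrier does not hold: the barrier in electronic energy above the separated molecules at ωB97M-V/def2-TZVP//B3LYP-D3(BJ)/def2-SVP in the gas phase on the methyl-bearing carbon at sulfur path, 11.6 kcal/mol, and that on the methyl-bearing carbon at carbon path, 11.3 kcal/mol, are about the same.

With the barriers named, the two saddle points come next. By bond order is meant the Wiberg bond order in the IAO basis, at B3LYP-D3(BJ)/def2-SVP. On the way to `COC(=O)O[C@@H:4]1[CH:9]=[N:5][S:8][C:6]1(C)C`, C9-C4 has covered 33% of the way to its product bond order at the transition state of the methyl-bearing carbon at sulfur path, and S8-C6 has covered 25% of the way to its product bond order. On the way to `COC(=O)O[C@H:4]1[S:8][N:5]=[CH:9][C:6]1(C)C`, C9-C6 has covered 31% of the way to its product bond order at the transition state of the methyl-bearing carbon at carbon path, and S8-C4 has covered 23% of the way to its product bond order. The transition state is early in both paths. Seen side by side, the two paths are about the same in the mean share of their change in bond order that the two forming bonds have made and the synchronicity, all at the transition state.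

Back at the two barriers, the barrier in electronic energy above the separated molecules at ωB97M-V/def2-TZVP//B3LYP-D3(BJ)/def2-SVP in the gas phase of the methyl-bearing carbon at carbon path and that of the methyl-bearing carbon at sulfur path lie 0.3 kcal/mol apart, which counts as about the same. The methyl-bearing carbon at carbon path and the methyl-bearing carbon at sulfur path lie too close to name a winner.

The products of the two paths can be set side by side as well: the reaction energy in electronic energy between the separate, relaxed molecules of the two sides at ωB97M-V/def2-TZVP//B3LYP-D3(BJ)/def2-SVP in the gas phase on the methyl-bearing carbon at carbon path, -52.9 kcal/mol, is lower than that on the methyl-bearing carbon at sulfur path, -50.8 kcal/mol. As a second pair of barrier values, the barrier in electronic energy above the separated molecules at B3LYP-D3(BJ)/def2-SVP in the gas phase on the methyl-bearing carbon at sulfur path, 6.6 kcal/mol, and that on the methyl-bearing carbon at carbon path, 6.2 kcal/mol, are about the same.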